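`O=[N+]([O-])c1cc[c:2](-[c:7]2[n:8][o:6][c:3](=O)[o:9]2)s1`

A thiophene ring carries a nitro group on one carbon next to sulfur and, at C2 on the other side of sulfur, a five-membered ring built from C7, N8, O6, C3 and O9. C7 is the ring carbon bonded to C2, and it stands between N8 and O9. C3 bears an exocyclic carbonyl oxygen and stands between O6 and O9. N8 is double-bonded to C7 and singly bonded to O6. The reaction as drawn is `O=[N+]([O-])c1cc[c:2](-[c:7]2[n:8][o:6][c:3](=O)[o:9]2)s1>>O=[C:3]=[O:6].O=[N+]([O-])c1cc[c:2]([N:8]=[C:7]=[O:9])s1`. The step drawn here, read from left to right, is a loss of carbon dioxide from a dioxazolone to an isocyanate (the Lossen type). Three bonds break, C2-C7, N8-O6 and C3-O9, and one forms, C2-N8. C7-O9 rises to a double bond in the isocyanate, and O6-C3 rises to a double bond in carbon dioxide.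

The forecaster argued that the driving force lay in trading the ring's nitrogen-oxygen single bond and its carbonate-like carbon for two exceptionally stable cumulated molecules. It reasoned that the costly motion was the cleavage of N8-O6 with ring opening at C3-O9. The aryl migration should then go along the same coordinate at little extra cost. The forecaster judged that the nitro group would have a small net effect. The forecaster assumed that moderate heating would suffice for this decomposition.

What follows is electronic energy at ωB97M-V/def2-TZVP on geometries from B3LYP-D3(BJ)/def2-SVP in the gas phase wherever nothing else is named, with each barrier counted from the reactant at its lowest located minimum. The saddle point stands at a barrier in electronic energy above the reactant at its lowest located minimum at ωB97M-V/def2-TZVP//B3LYP-D3(BJ)/def2-SVP in the gas phase that comes to 44.0 kcal/mol. On the height of the climb, the blind forecast of 29.0 kcal/mol for the barrier in electronic energy above the reactant at its lowest located minimum at ωB97M-V/def2-TZVP//B3LYP-D3(BJ)/def2-SVP in the gas phase was 15.0 kcal/mol too low.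

The same saddle point can be quoted in other kinds of energy. First comes a barrier in electronic energy with zero-point energy above the reactant at its lowest located minimum at ωB97M-V/def2-TZVP//B3LYP-D3(BJ)/def2-SVP in the gas phase that comes to 40.9 kcal/mol. Next stands a barrier in enthalpy above the reactant at its lowest located minimum at ωB97M-V/def2-TZVP//B3LYP-D3(BJ)/def2-SVP in the gas phase that comes to 41.6 kcal/mol. The step then shows a barrier in free energy (harmonic, 1 atm) above the reactant at its lowest located minimum at ωB97M-V/def2-TZVP//B3LYP-D3(BJ)/def2-SVP in the gas phase that comes to 39.7 kcal/mol. With the low modes treated apart, the value is a barrier in free energy (low modes after Grimme, 1 atm) above the reactant at its lowest located minimum at ωB97M-V/def2-TZVP//B3LYP-D3(BJ)/def2-SVP in the gas phase that comes to 40.1 kcal/mol. The standard state of a free energy for a dissolved species fixes the reference concentration at which that species is counted, whereas a gas is counted at a reference pressure. On the concentration scale, the harmonic treatment gives a barrier in free energy (harmonic, 1 M) above the reactant at its lowest located minimum at ωB97M-V/def2-TZVP//B3LYP-D3(BJ)/def2-SVP in the gas phase that comes to 39.7 kcal/mol, and the low-mode treatment gives a barrier in free energy (low modes after Grimme, 1 M) above the reactant at its lowest located minimum at ωB97M-V/def2-TZVP//B3LYP-D3(BJ)/def2-SVP in the gas phase that comes to 40.1 kcal/mol.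

The geometries can also stay fixed while the method changes. With the saddle point and the minima on both sides kept as optimised at B3LYP-D3(BJ)/def2-SVP, the barrier in electronic energy above the reactant at its lowest located minimum in the gas phase comes to 41.5 kcal/mol at B3LYP-D3(BJ)/def2-SVP, 48.6 kcal/mol at M06-2X/def2-TZVP, 49.0 kcal/mol at PBE0-D3(BJ)/def2-SVP, 45.0 kcal/mol at ωB97X-D/def2-TZVP and 44.0 kcal/mol at ωB97M-V/def2-TZVP. In terms of shifts, set against B3LYP-D3(BJ)/def2-SVP, M06-2X/def2-TZVP//B3LYP-D3(BJ)/def2-SVP raises the barrier, counted from the reactant at its lowest located minimum, by 7.1 kcal/mol, both in electronic energy in the gas phase. In the same way, set against B3LYP-D3(BJ)/def2-SVP, PBE0-D3(BJ)/def2-SVP//B3LYP-D3(BJ)/def2-SVP raises the barrier, counted from the reactant at its lowest located minimum, by 7.6 kcal/mol, both in electronic energy in the gas phase. The third comparison reads across to the other range-separated method: set against B3LYP-D3(BJ)/def2-SVP, ωB97X-D/def2-TZVP//B3LYP-D3(BJ)/def2-SVP raises the barrier, counted from the reactant at its lowest located minimum, by 3.5 kcal/mol, both in electronic energy in the gas phase.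

The step closes with a reaction energy in electronic energy between the minima at the two ends of the path at ωB97M-V/def2-TZVP//B3LYP-D3(BJ)/def2-SVP in the gas phase that comes to -41.6 kcal/mol. The geometry's own method gives a reaction energy in electronic energy between the minima at the two ends of the path at B3LYP-D3(BJ)/def2-SVP in the gas phase that comes to -47.4 kcal/mol. Full separation gives a reaction energy in electronic energy between the separate, relaxed molecules of the two sides at ωB97M-V/def2-TZVP//B3LYP-D3(BJ)/def2-SVP in the gas phase that comes to -38.7 kcal/mol. The blind forecast of -72.0 kcal/mol for the reaction energy in electronic energy between the separate, relaxed molecules of the two sides at ωB97M-V/def2-TZVP//B3LYP-D3(BJ)/def2-SVP in the gas phase was 33.3 kcal/mol too low.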